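The forecaster thought at once of a four-centre addition, and it reasoned that such an addition should be costly. It pictured a hydrogen that would have to shift in a badly bent arrangement, and it expected the new carbon-carbon bond to form while the carbonyl pi bond was only partly released.

What do the drawn structures say? The reactants are `C[C:3](N)=[O:8]` and `C[CH:7](O)O`, and the single product is `C[C@:3](N)([OH:8])[C:7](C)(O)O`. Between reactants and product C7-C3 forms, H7-O8 forms and C7-H7 breaks. C3-O8, drawn double in the amide, drops to a single bond. The four reacting atoms C7, H7, O8 and C3 make up a ring of four at the transition state.

What did the forecaster think of the groups? It reasoned that the two hydroxyl groups on C7 should make H7 somewhat hydride-like, which would ease the transfer. It thought the amide carbon C3 would be a poor acceptor, because the nitrogen lone pair was thought to feed the carbonyl group. The forecaster judged that these influences would do little to help, and it expected a correspondingly costly barrier.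

Where did the forecaster place the transition state? It reasoned that a strong bond from carbon to hydrogen and a carbonyl pi bond would be traded for a poorer carbon-carbon bond and a hydroxyl group. The product should therefore lie above the reactants, and the forecaster concluded that the transition state would be late. It expected C7-C3 to be shortened considerably there, and it expected C7-H7 to be stretched past a normal bond.

What geometry does the calculation give? The saddle point shows lengths of 2.39 Å for C7-C3 and 1.14 Å for H7-O8 and 1.60 Å for C7-H7 at the transition state.

How far has each bond changed in that picture? A word on the quantities: bond orders are Wiberg bond orders in the IAO basis and charges are IAO charges, at B3LYP-D3(BJ)/def2-SVP on the data set's geometries. On the three forming and breaking bonds: C7-C3 has made 24% of its change in bond order at the transition state, H7-O8 has made 55% of its change in bond order, and C7-H7 has made 72% of its change in bond order. The carbonyl bond shows a bond order of 1.12 for C3-O8. For the three as a group, on average the three forming and breaking bonds stand at 50% of their change in bond order, and the calculation gives a synchronicity of 0.74 at the transition state.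

How is the charge spread over the ring of four? The calculation gives a charge of 0.47 e on C3 at the transition state and a charge of -0.58 e on O8. The hydrogen between C7 and O8 carries a charge of 0.32 e on H7.

How high is the barrier? On the convention: energies are given in electronic energy at B3LYP-D3/TZVP in the gas phase, unless something else is named, and a barrier is counted from the separate reactants, each as the data set optimised it on its own. Bond orders and charges are ours, at B3LYP-D3(BJ)/def2-SVP on the geometries of the RGD1 data set; the energies are that set's own, at B3LYP-D3/TZVP; the set assigned the saddle point to this reaction with a trained classifier, and it reports no path followed from it at a DFT level. The calculation gives a 73.8 kcal/mol barrier in electronic energy at B3LYP-D3/TZVP in the gas phase (above the separate reactants, each as the data set optimised it on its own). For the two sides it gives a reaction energy of 0.1 kcal/mol in electronic energy at B3LYP-D3/TZVP in the gas phase (between the molecules of the two sides, each as the data set optimised it on its own). For the back reaction it gives a reverse barrier in electronic energy at B3LYP-D3/TZVP in the gas phase (above the product as the data set optimised it on its own) that comes to 73.7 kcal/mol.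

What became of the forecast, item by item? On the barrier: the blind forecast of 60.0 kcal/mol for the barrier in electronic energy at B3LYP-D3/TZVP in the gas phase (above the separate reactants, each as the data set optimised it on its own) lies 13.8 kcal/mol under the calculated value. On the character of the transition state: the blind forecast that the transition state would be late does not hold: the saddle point is central. On the new carbon-carbon bond: the blind forecast of 2.05 Å for C7-C3 at the transition state is 0.34 Å shorter than the calculated value. On the bond from carbon to hydrogen: the forecast of 1.45 Å for C7-H7 is 0.15 Å shorter than the calculated value and counts as a hit.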